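The reactant `Cc1ccc(C2=CC=C[C@H]2[SiH3])cc1` holds a five-membered ring with two double bonds and two substituents, a tolyl group and a silyl group. Its labelled form is `Cc1ccc([C:4]2=[CH:5][CH:8]=[CH:3][C@H:6]2[SiH3:9])cc1`. The silyl group sits on C6, which also bears one hydrogen and is the one saturated carbon of the ring. The tolyl group sits on C4, directly next to C6. The other ring neighbour of C6 is C3, which bears one hydrogen. C4-C5 and C8-C3 are drawn as double bonds, and C5-C8 is the single bond between them. The silyl group thus has two neighbouring carbons to move to, and each choice makes one path.

Path 2 takes the silyl group to the carbon that carries the tolyl group: `Cc1ccc([C:4]2=[CH:5][CH:8]=[CH:3][C@H:6]2[SiH3:9])cc1>>Cc1ccc([C@:4]2([SiH3:9])[CH:5]=[CH:8][CH:3]=[CH:6]2)cc1`. Si9-C4 forms and Si9-C6 breaks. C6-C3 and C5-C8 each rise to a double bond, while C4-C5 and C8-C3 each drop to a single bond. In the product `Cc1ccc([C:4]2([SiH3:9])[CH:5]=[CH:8][CH:3]=[CH:6]2)cc1`, C4 carries both substituents and has no double bond in the ring. Path 1 takes the silyl group to the neighbour that bears a hydrogen: `Cc1ccc([C:4]2=[CH:5][CH:8]=[CH:3][C@@H:6]2[SiH3:9])cc1>>Cc1ccc([C:4]2=[CH:6][C@@H:3]([SiH3:9])[CH:8]=[CH:5]2)cc1`. The reactant is drawn here as the mirror image of the one above, but either enantiomer can take either path. Si9-C3 forms and Si9-C6 breaks. C6-C4 and C8-C5 each rise to a double bond, while C3-C8 and C5-C4 each drop to a single bond. In the product `Cc1ccc([C:4]2=[CH:6][C@@H:3]([SiH3:9])[CH:8]=[CH:5]2)cc1`, C3 bears the silyl group and one hydrogen, and C4 keeps the tolyl group and stands in a double bond to C6.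

Three questions stand open. How long are the two bonds to silicon at each transition state? How high is each barrier from the common reactant? In what do the two transition states and the two products differ?

On path 2 the optimised saddle point has the silyl group between its old and new carbon: Si9-C4 at the transition state of path 2, 2.16 Å, and Si9-C6, 2.18 Å, are about the same. On path 1 the new partner of Si9 is C3: Si9-C3 at the transition state of path 1, 2.14 Å, and Si9-C6, 2.15 Å, are about the same.

Now the barriers. For all energies here, the level is ωB97M-V/def2-TZVP//B3LYP-D3(BJ)/def2-SVP in the gas phase and the energies are given in electronic energy, unless something else is named; a barrier is counted from the reactant at its lowest located minimum. In the calculation, from path 1 to path 2 the barrier in electronic energy above the reactant at its lowest located minimum at ωB97M-V/def2-TZVP//B3LYP-D3(BJ)/def2-SVP in the gas phase goes up by 1.6 kcal/mol, from 12.8 kcal/mol to 14.4 kcal/mol. Of these two routes, path 1 is favoured over path 2, of the paths computed.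

In which quantities do the two transition states differ? For the progress of the bonds, by bond order is meant the Wiberg bond order in the IAO basis, at B3LYP-D3(BJ)/def2-SVP. On the position along the path, the transition state is central in both paths. Set side by side, the two paths are about the same in the Si9-C6 distance, the mean share of their change in bond order that the two forming and breaking bonds have made and the synchronicity, all at the transition state.

The two products carry the silyl group on different carbons, C4 on path 2 and C3 on path 1. For these two products, the reaction energy in electronic energy between the separate, relaxed molecules of the two sides at ωB97M-V/def2-TZVP//B3LYP-D3(BJ)/def2-SVP in the gas phase on path 2, 5.4 kcal/mol, is higher than that on path 1, 0.8 kcal/mol. Barriers also come from the method used for the geometries, and there the barrier in electronic energy above the reactant at its lowest located minimum at B3LYP-D3(BJ)/def2-SVP in the gas phase on path 1, 14.9 kcal/mol, is lower than that on path 2, 17.0 kcal/mol.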